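`C1CC1[N+:7](=[CH2:5])[O-:3].FC(F)(F)[N:9]=[CH2:8]`

Note to self, substituents on the reacting atoms come first: a cyclopropyl group sits on N7, a trifluoromethyl group sits on N9, and C5 and C8 are bare methylene ends, each with two hydrogens and no other substituent. The step as drawn: `C1CC1[N+:7](=[CH2:5])[O-:3].FC(F)(F)[N:9]=[CH2:8]>>FC(F)(F)[N:9]1[O:3][N:7](C2CC2)[CH2:5][CH2:8]1`. As drawn, from left to right, this step is a 1,3-dipolar cycloaddition of a nitrone to an imine. This way round is one of two ways in which these two partners could add; calculation alone does not settle which way such partners take in an experiment. The nitrone `[CH2:5]=[N+:7]([O-:3])C1CC1` has the formal positive charge on N7, which is double-bonded to C5, and the formal negative charge on O3, which is bonded to N7. The imine `[CH2:8]=[N:9]C(F)(F)F` has its double bond between C8 and N9. Two bonds form: C5-C8 links the two methylene carbons, and O3-N9 links the nitrone oxygen to the imine nitrogen. C5-N7 drops to a single bond, and C8-N9 drops to a single bond. The product `FC(F)(F)[N:9]1[CH2:8][CH2:5][N:7](C2CC2)[O:3]1` is a five-membered ring with O3 bonded to both nitrogens, and N7 and O3 are uncharged in it. The transition state is endo, with the reacting atoms forming a ring of five atoms at the saddle point. Barriers are heights above the separated molecules; every structure stays as optimised in the gas phase; a solvent model changes the energy alone; the barriers told here are electronic energies, all at B3LYP-D3(BJ)/def2-SVP. This step has a barrier of 8.7 kcal/mol in the gas phase and one of 7.7 kcal/mol in a conductor-like polarizable continuum model of toluene, and the shift is -1.0 kcal/mol. In the class as counted, 63 steps, the shifts centre on a median of +1.9 kcal/mol, with eight of ten inside +1.2 kcal/mol to +2.5 kcal/mol; this step is not one of the counted; it lies below that span; most steps with a note of their own were left out of such counts, and so was this one. If a further step of this class is in question, the barrier in the gas phase plus 1.9 kcal/mol serves as the estimate of the one in the conductor-like model of toluene, in most cases within 0.7 kcal/mol, the farthest that the span runs from its median; the margin tells how well the one medium's barrier can stand in for the other's, nothing on the continuum model's accuracy. Taking this step as the case, 8.7 kcal/mol plus 1.9 kcal/mol is 10.6 kcal/mol, beside 7.7 kcal/mol computed in the conductor-like model of toluene; the gap, 2.9 kcal/mol, lies outside the margin; the barrier in the gas phase, left as it is, lies 1.0 kcal/mol from the value computed in the conductor-like model of toluene: nearer than the rule's estimate.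

How often such an estimate holds was counted on some computed cases of the class; for further cases it may hold less often.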